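`COC(=O)c1cccc([C:5]#[N+:2][S-:3])c1.CO[CH:7]=[CH2:8]`

Notes on this one, starting from what sits at the reacting atoms. C5 carries a benzene ring, and that ring has a methyl ester group at the meta position relative to C5. C5 is joined by a triple bond to N2, which has a formal plus charge, and N2 is bonded to S3, which has a formal minus charge and no further substituent; the molecule is neutral overall. The other molecule is methyl vinyl ether: C7 carries a methoxy group and one hydrogen, and C8 is the methylene end of the double bond. The whole step as drawn: `COC(=O)c1cccc([C:5]#[N+:2][S-:3])c1.CO[CH:7]=[CH2:8]>>COC(=O)c1cccc([C:5]2=[N:2][S:3][CH2:8][C@@H:7]2OC)c1`. The step drawn here, read from left to right, is a 1,3-dipolar cycloaddition of a nitrile sulfide to an alkene. The product side holds one molecule, with a five-membered ring made of C5, N2, S3, C8 and C7. Two bonds form: C5-C7 joins the nitrile carbon to the methoxy-bearing carbon, and S3-C8 joins the sulfur to the methylene end. No bond breaks as drawn. C7-C8 drops to a single bond. C5-N2 is drawn triple in the reactant and double in the product. The formal charges on N2 and S3 are absent from the product. The benzene ring with its ester group stands outside the new ring, as a substituent on C5. C7 now has four different substituents, namely the methoxy group, a hydrogen, C5 and C8, and it is drawn as a stereocentre with one defined configuration. Electronic energies in the gas phase are used throughout; each reaction energy is taken between the separate, relaxed molecules of the two sides; both levels are run on one set of geometries, from B3LYP-D3(BJ)/def2-SVP. The reaction energy of this step is -30.7 kcal/mol at B3LYP/def2-SVP, -40.2 kcal/mol at B3LYP-D3(BJ)/def2-SVP; that is a shift of -9.5 kcal/mol. Over 792 counted steps of this class, the same change of level shifts the reaction energy by -10.1 kcal/mol in the median, by -11.9 kcal/mol to -8.1 kcal/mol in eight of ten; this step, one of those counted, lies inside that span. For a further step of this class, take 10.1 kcal/mol off the value at B3LYP/def2-SVP, and the result estimates its reaction energy at B3LYP-D3(BJ)/def2-SVP, allowing 2.0 kcal/mol, as far as that span reaches from the median; what the margin covers is the shift's spread among the counted steps, not the error of either level. For this step the rule yields -30.7 kcal/mol less 10.1 kcal/mol, that is -40.8 kcal/mol; at B3LYP-D3(BJ)/def2-SVP the calculation gives -40.2 kcal/mol; the difference, 0.6 kcal/mol, is inside the margin. With the geometries unchanged, a better level, ωB97M-V/def2-TZVP, gives this step a reaction energy of -48.0 kcal/mol.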